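Can you take me through this step, `CC(C)(C)[CH2:9][C:5][O:6]C>>CC(C)(C)/[CH:9]=[CH:5]\[O:6]C`, bond by bond?

H9-C5 is the bond that forms, and H9-C9 is the bond that breaks. The step drawn here, read from left to right, is a 1,2-shift of hydrogen in a singlet carbene.

Now read the neighbours of those atoms off the drawing. C9 carries a tert-butyl group and two hydrogens, and H9 is one of these two. C5 is the carbene carbon: it is bound to C9 and to O6, the oxygen of the methoxy group, and it has no hydrogen of its own. In the product C5 holds the former H9, C9 keeps the tert-butyl group and one hydrogen, and C9-C5 rises to a double bond.

Three questions are open. Where does H9 stand at the top of the path, between the two carbons? How does charge shift on the way there? What does the step cost, and where does it end?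

Take the geometry by starting at the two ends of the path, where the optimised structures have H9-C9 measuring 1.11 Å at the reactant end of the path and H9-C5 measuring 1.10 Å at the product end of the path. At the saddle point we find lengths of 1.31 Å for H9-C5 and 1.35 Å for H9-C9 at the transition state.

The charges are IAO charges and the bond orders are of Wiberg's kind, in the IAO basis, at B3LYP-D3(BJ)/def2-SVP. How far has each bond travelled by that point? H9-C5 has covered 49% of the way to its product bond order at the transition state, and H9-C9 has covered 52% of the way to its product bond order. The two forming and breaking bonds have made 51% of their change in bond order on average, alongside a synchronicity of 0.97 at the transition state. The saddle point is central, and the path has a single stage.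

What about the two bonds that C5 keeps to its heavy neighbours? Here the saddle point has a bond order of 1.46 for C9-C5 at the transition state and a bond order of 1.14 for O6-C5.

What motion carries H9 across? The saddle point has a single imaginary frequency of 1336i cm-1. Of the stretching of the two forming and breaking bonds in the imaginary mode, H9-C5 makes up 38%.

Now the charges, and for these each atom has to be compared with itself at both points. Which carbon takes up electrons as H9 crosses? For the carbene carbon the calculation has C5 with a charge of -0.06 e at the reactant end of the path and C5 with a charge of -0.15 e at the transition state. Its neighbour shows C9 with a charge of -0.27 e at the reactant end of the path and C9 with a charge of -0.15 e at the transition state. The travelling atom itself appears as H9 with a charge of 0.15 e at the reactant end of the path and H9 with a charge of 0.20 e at the transition state.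

That leaves the cost of the step. Here the level is ωB97M-V/def2-TZVP//B3LYP-D3(BJ)/def2-SVP in the gas phase, energies are told in electronic energy and a barrier is measured from the reactant at its lowest located minimum, save where something else is named. To reach the saddle point, the molecule has to pass a barrier of 21.5 kcal/mol at ωB97M-V/def2-TZVP//B3LYP-D3(BJ)/def2-SVP in the gas phase, in electronic energy, above the reactant at its lowest located minimum.

Does a continuum around the molecule change that height? The barrier, counted from the reactant at its lowest located minimum, moves by 0.3 kcal/mol on the way from the gas phase into the SMD (solvation model based on density) continuum model of acetonitrile, at B3LYP-D3(BJ)/def2-SVP, in electronic energy: the two values count as about the same.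

And where does the step end, once the former H9 sits on C5? The path closes with a reaction energy of -39.2 kcal/mol at ωB97M-V/def2-TZVP//B3LYP-D3(BJ)/def2-SVP in the gas phase, in electronic energy, between the reactant and the product, each at its lowest located minimum.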